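The step as drawn is `FC(F)(F)c1cccc([C:1]([CH:5]=[C:8]=[O:6])=[O:4])c1.C[C:10]#[C:9]C>>C[c:10]1[o:4][c:1](-c2cccc(C(F)(F)F)c2)[cH:5][c:8](=[O:6])[c:9]1C`.

What sits on the reacting atoms? In `[O:6]=[C:8]=[CH:5][C:1](=[O:4])c1cccc(C(F)(F)F)c1`, C1 is a carbonyl carbon, doubly bonded to O4, and it carries a phenyl ring. That ring bears a trifluoromethyl group in the meta position. Next to C1 stands C5, which carries one hydrogen and no other group. C5 is doubly bonded to C8, and C8 is doubly bonded to O6, so C8 is the ketene carbon and carries no substituent of its own. In `C[C:10]#[C:9]C`, C9 and C10 are joined by a triple bond, and each of them carries one methyl group.

As drawn, from left to right, this step is a [4+2] cycloaddition of an alpha-oxoketene with an alkyne to a 4H-pyran-4-one.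

Which new bonds does the product require? Two bonds form. O4-C10 forms between the carbonyl oxygen and one alkyne carbon, and C8-C9 forms between the ketene carbon and the other alkyne carbon. The chain O4, C1, C5, C8 supplies four atoms, and the alkyne supplies C9 and C10. Every atom of both reactants stands in the product.

What ring results? The ring of `C[c:10]1[o:4][c:1](-c2cccc(C(F)(F)F)c2)[cH:5][c:8](=[O:6])[c:9]1C` has six members, five carbons and one oxygen. Walking round it from O4, one meets C1, C5, C8, C9 and C10, and then O4 again.

What happens to the bonds already present in the chain and the alkyne? O4-C1 drops to a single bond. C1-C5 rises to a double bond. C5-C8 drops to a single bond. C10-C9, a triple bond in the alkyne, stands as a double bond in the product.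

Where do the groups end up? C1 still carries the phenyl ring with its trifluoromethyl group, and it now stands between O4 and C5. C5 still carries its hydrogen. C8 carries O6 as a ring carbonyl, flanked by C5 and C9. C9 and C10 stand side by side in the ring, each with its methyl group, and C10 is the ring carbon bonded to O4.

Counted from the complex of the two partners, the energies are electronic, at B3LYP-D3(BJ)/def2-SVP in the gas phase; how far a bond has come is measured by the share made of its change in Wiberg bond order from end to end of the path. The barrier comes to 21.6 kcal/mol, the reaction energy to -52.3 kcal/mol. The saddle point in numbers: O4-C10 2.40 Å (bond order 0.10) and C8-C9 1.87 Å (bond order 0.47).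

On the mean the two forming bonds have come 27% of their way at the saddle point; the 102 steps of its class computed alike show a median of 24%, eight of ten between 15% and 27%: this step lies at the upper edge of that span, within a point of its end. Of these steps the half with a reaction energy of -58.8 kcal/mol or under has its saddle points at a median of 21%, the other half at 26%: in this class the bonds have come less far at the saddle points of the more downhill steps; this step is of the less downhill half. Three classes computed alike, in the order of their median reaction energies, each with that median and with the median of how far the bonds have come at its saddle points: this step's own class, 102 steps: -58.8 kcal/mol, 24%; 174 steps of the kind a 6 pi electrocyclic ring closure: -22.7 kcal/mol, 40%; 209 steps of the kind a [1,5]-sigmatropic shift of a silyl group around a cyclopentadiene ring: +1.8 kcal/mol, 51%.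

Of every 100 steps of this step's class 0 have the bond in O4-C10's place further along at the saddle point, 81 the one in C8-C9's place, and in 19 the two are level or no call can be made; in this step C8-C9 is the further along. In this step's class the bonds have come within 9 points of the class's median in eight of ten or more of the steps: so much to allow for on a next step of the class; less far the more downhill that next step is.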